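At the reactant end of the path stand two separate molecules, the alkyne `C[C:3]#[C:4]C` and the sulfenic acid `COC(=O)C[S:9][OH:5]`. The step as drawn is `C[C:3]#[C:4]C.COC(=O)C[S:9][OH:5]>>COC(=O)C[S@:9](/[C:4](C)=[CH:3]/C)=[O:5]`.

In the alkyne, C3 and C4 are joined by a triple bond, and each of them bears a methyl group. In the acid, S9 has two neighbours: O5, which carries H5, and a methylene carbon that leads on to the methyl ester group. Reading the two sides against each other, two bonds form, C3-H5 and C4-S9, and one breaks, O5-H5. On the product side, C3 and C4 are joined by a double bond, and S9 has three neighbours: C4, the methylene carbon and O5. O5 is now doubly bonded to S9 and carries no hydrogen.

The step drawn here, read from left to right, is a syn addition of a sulfenic acid to an alkyne over five centres, giving the vinyl sulfoxide.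

Four atoms of the two partners are the ones to follow, along with the hydrogen that passes between them. For the numbers on them, bond orders are Wiberg bond orders in the IAO basis and charges are IAO charges. For the energies, unless something else is named, an energy here is an electronic energy at B3LYP-D3(BJ)/def2-SVP in the gas phase and a barrier is counted from the complex of the two partners. Look at H5, with O5 and C3 on either side of it, and at C4 and S9: 2% of the way along the stretch of the path in which the bonds change, the electronic energy at B3LYP-D3(BJ)/def2-SVP in the gas phase lies 10.9 kcal/mol above the complex of the two partners; C3-H5 measures 1.88 Å (bond order 0.08), C4-S9 measures 2.79 Å (0.07), O5-H5 measures 0.99 Å (0.77).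

Where does the transition state lie? The transition state comes at 38% of the stretch of the path in which the bonds change.

How high is it? The calculation arrives at a barrier that comes to 22.1 kcal/mol in electronic energy above the complex of the two partners at B3LYP-D3(BJ)/def2-SVP in the gas phase. Right beside that stands a barrier that comes to 26.0 kcal/mol in electronic energy above the complex of the two partners at ωB97M-V/def2-TZVP//B3LYP-D3(BJ)/def2-SVP in the gas phase.

How far have the bond changes come at that saddle point? Judged by how far the bond changes have come at the transition state, 42% on average (under 40% early, over 60% late), the transition state is central; the per cent of the stretch says where it lies on the way, which is another measure.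

Do O5-H5 and C3-H5, the two bonds to H5, change together or one after the other? Along the path O5-H5 and C3-H5 change together.

And where on the stretch does C4-S9, the bond between the two partners' heavy atoms, reach the middle of its change? C4-S9 reaches half of its change at 42% of the stretch of the path in which the bonds change.

Beyond the saddle point, look again at H5 between C3 and O5, and at S9 facing C4: 49% of the way along the stretch of the path in which the bonds change, the electronic energy at B3LYP-D3(BJ)/def2-SVP in the gas phase lies 17.6 kcal/mol above the complex of the two partners; C3-H5 measures 1.15 Å (bond order 0.70), C4-S9 measures 2.36 Å (0.52), O5-H5 measures 1.52 Å (0.20).

The path goes on beyond the point at 49% of that stretch: the energy there is still 28.5 kcal/mol above the minimum at the product end of the path. The step comes out with a reaction energy of -10.9 kcal/mol in electronic energy between the minima at the two ends of the path at B3LYP-D3(BJ)/def2-SVP in the gas phase.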